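`C/[N:3]=[N+:9](\C)[N-:7]c1cccc(F)c1.C[C:8]#[CH:5]>>C[N:3]1[N:9](C)[N:7](c2cccc(F)c2)[C:8](C)=[CH:5]1`

`C/[N:3]=[N+:9](\C)[N-:7]c1cccc(F)c1.FC(F)(F)[C:8]#[CH:5]>>C[N:3]1[N:9](C)[N:7](c2cccc(F)c2)[C:8](C(F)(F)F)=[CH:5]1`

Taken from left to right as drawn, the one reaction is a 1,3-dipolar cycloaddition of an azimine to an alkyne and so is the other.

The single change between the two reactions is the group on C8 of the alkyne: a methyl group in the methyl member, a trifluoromethyl group in the trifluoromethyl member. On the left-hand side of each reaction stand two separate molecules. One is the open-chain azimine, a chain of three nitrogen atoms in which N3 carries a methyl group and is double-bonded to N9; N9 also carries a methyl group and a formal positive charge, and N7 carries a fluorophenyl group and a formal negative charge. The other is the terminal alkyne, with C5, bearing hydrogen, triple-bonded to C8. On the right-hand side of each reaction stands one molecule, a five-membered ring of the atoms N3, N9, N7, C8 and C5, and the formal charges are gone. Two bonds are new in both members: N3-C5 joins one end of the nitrogen chain to the hydrogen-bearing alkyne carbon, and N7-C8 joins the other end to the substituted carbon. N3-N9 drops to a single bond. C5-C8, triple on the left, is a double bond on the right. The changed group sits directly on C8, an atom whose bonds change, on both sides: on the left this is an alkyne carbon, and on the right a ring carbon bonded to C5 and to N7, which bears the fluorophenyl group.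

Neither the kind of energy nor the medium changes: each number is an electronic reaction energy in the gas phase; right-hand side less left-hand side, taken between the separate, relaxed molecules of the two sides: that is either member's reaction energy; the structures of reactants and products were optimised once, at B3LYP-D3(BJ)/def2-SVP, and both levels use them; reaction energies are ranked with their signs, the more negative being the lower, and not ranked at 1.0 kcal/mol or less apart.

The methyl member's reaction energy at B3LYP-D3(BJ)/def2-SVP amounts to -64.1 kcal/mol, the trifluoromethyl member's to -70.8 kcal/mol; the two differ by 6.7 kcal/mol, with the trifluoromethyl member the lower.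

At ωB97M-V/def2-TZVP the methyl member shows a reaction energy of -63.9 kcal/mol, the trifluoromethyl member one of -69.6 kcal/mol; the difference comes to 5.7 kcal/mol, and the lower value belongs to the trifluoromethyl member.

The difference, the trifluoromethyl member's reaction energy less the methyl member's, is itself a reaction energy: that of a formal exchange, the trifluoromethyl member's reaction run forwards and the methyl member's run backwards.

The methyl member's reaction energy shifts by +0.2 kcal/mol between B3LYP-D3(BJ)/def2-SVP and ωB97M-V/def2-TZVP; the trifluoromethyl member's shifts by +1.2 kcal/mol; with its sign, the difference is -6.7 kcal/mol before and -5.7 kcal/mol after the change, 1.0 kcal/mol apart.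

The count for this class covers 570 pairs built from 377 reactions: this change of level shifts a reaction energy by 1.6 kcal/mol and the difference within a pair by 1.1 kcal/mol, median sizes; in eight pairs out of ten the difference changes by at most 2.0 kcal/mol; a lower member can be named at B3LYP-D3(BJ)/def2-SVP in 447 pairs: at ωB97M-V/def2-TZVP the same member is lower in 417, the other in 1, and the call is too close in 29; this pair was itself counted.

For one more pair from the class, take the difference at ωB97M-V/def2-TZVP to be its value at B3LYP-D3(BJ)/def2-SVP: within 2.0 kcal/mol of that value eight times out of ten; in 417 of the 447 ranked pairs the lower member stays the same; one reaction energy alone shifts by 1.6 kcal/mol in the median, more than the 1.1 kcal/mol of a difference but short of double; agreement between the two settings is counted; the accuracy of either level is a separate matter.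

Carried over unchanged, this pair's difference would be off by 1.0 kcal/mol, within the 2.0 kcal/mol allowed; the ranking is the same both times: the trifluoromethyl member lies lower at B3LYP-D3(BJ)/def2-SVP and at ωB97M-V/def2-TZVP.

How often such an estimate holds was counted on some computed cases of the class; for further cases it may hold less often.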